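Look at what you have on the board: `COc1ccc([N+:6]([BH3-:9])=[CH2:8])cc1>>COc1ccc([N:6]([BH2:9])[CH3:8])cc1`. What sits on the reacting atoms? N6 carries three partners: B9, the methylene carbon C8, and an aryl ring with a methoxy group para to N6. B9 carries three hydrogens, H9 among them, and C8 carries two.

As drawn, from left to right, this step is a hydride shift from boron to carbon in the Lewis adduct of a borane and an imine. The step starts from the Lewis adduct of the borane and the imine, and the B-N bond stays; the saddle point and the path are computed here for that adduct alone, in the gas phase.

Now, what is each molecule? In the reactant, N6 has a formal plus charge and a double bond to C8, and B9 has a formal minus charge and four neighbours. In the product, you find no formal charge on either atom: N6 has three single bonds, B9 has three neighbours, two of them hydrogens, and C8 is a methyl carbon. Which bonds change? B9-H9 breaks and H9-C8 forms, as H9 passes from boron to carbon. C8-N6 drops to a single bond.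

Every barrier is taken from the reactant at its lowest located minimum; nothing was optimised in a solvent model: the gas-phase geometries are kept, and the energy in such a model is computed on them as they are; one level serves throughout, B3LYP-D3(BJ)/def2-SVP, and the energies are electronic. The barrier of this step is 28.0 kcal/mol in the gas phase, 30.9 kcal/mol in a conductor-like polarizable continuum model of acetonitrile; that makes a shift of +2.9 kcal/mol. In the class as counted, 108 steps, a median shift of +2.7 kcal/mol is found, and a span of +1.9 kcal/mol to +3.3 kcal/mol for eight of ten; this step is one of the counted; it lies within that span. Should a further step of the class come up, its barrier in the gas phase plus 2.7 kcal/mol stands for the one in the conductor-like model of acetonitrile; the margin on that is 0.8 kcal/mol (so far does the span reach from its median); such a margin leaves the continuum model's own error aside. Worked through for this step, 28.0 kcal/mol plus 2.7 kcal/mol equals 30.7 kcal/mol; the calculation in the conductor-like model of acetonitrile gives 30.9 kcal/mol; the gap, 0.2 kcal/mol, lies inside the margin; the barrier in the gas phase, left as it is, lies 2.9 kcal/mol from the value computed in the conductor-like model of acetonitrile.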